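`C[C:1]#[N+:7][N-:9]/[CH:6]=[N:2]/C(F)(F)F`

A methyl group sits on C1, the carbon at one end of the open chain, and a trifluoromethyl group sits on N2, the nitrogen at the other end: `C[C:1]#[N+:7][N-:9]/[CH:6]=[N:2]/C(F)(F)F>>C[c:1]1[n:7][n:9][cH:6][n:2]1C(F)(F)F`. The step drawn here, read from left to right, is a ring closure of an N-imidoyl nitrile imine to a 4H-1,2,4-triazole. The reactant's chain runs through five atoms, C1, N7, N9, C6 and N2. C1 is joined to N7 by a triple bond; N7 bears a formal positive charge and its neighbour N9 a formal negative charge. N9 is singly bonded to C6, which bears one hydrogen and is joined to N2 by a double bond. The two chain ends bond to each other: C1-N2 forms. In the drawing, C1-N7 becomes a double bond, N9-C6 rises to a double bond, and C6-N2 drops to a single bond. The product is a five-membered ring with no formal charges, in which N2 now bears three single bonds and C1 is bonded to N2 as well as to its methyl group. The geometries come from B3LYP-D3(BJ)/def2-SVP; the barriers, electronic energies in the gas phase, count from the reactant at its lowest located minimum. This step's barrier reads 7.6 kcal/mol at M06-2X/def2-TZVP and 5.0 kcal/mol at ωB97M-V/def2-TZVP, a move by -2.6 kcal/mol. The 33 steps of its class computed alike show -2.2 kcal/mol in the median for that change, eight of ten between -2.4 kcal/mol and -2.0 kcal/mol: this step lies under the lower end of that span. The barrier at ωB97M-V/def2-TZVP of a next step computed alike is estimated by its barrier at M06-2X/def2-TZVP with the class's median added, give or take 0.2 kcal/mol: in the class itself that held for eight of ten or more of the steps. Taken as it is, this step's barrier at M06-2X/def2-TZVP misses the one at ωB97M-V/def2-TZVP by 2.6 kcal/mol; the sum with the median, 5.4 kcal/mol, is 0.4 kcal/mol off, outside the allowance. This step belongs to the 33 steps counted.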